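When a nitro group leaves a tertiary carbon along with a neighbouring hydrogen, which neighbour offers the lower barrier?

The starting material is `CC[CH2:8][C:5]1([N+:6](=[O:7])[O-:2])CCC[CH2:1]1`, a five-membered carbon ring with a nitro group and a propyl chain on one and the same ring carbon. That carbon is C5. The nitro nitrogen is N6, and it carries the oxygens O2 and O7. C5 has two kinds of neighbour that carry hydrogen: the chain carbon C8 and the ring carbon C1. That gives a fork.

Path 1 uses the chain: `CC[CH2:8][C:5]1([N+:6](=[O:7])[O-:2])CCCC1>>CC[CH:8]=[C:5]1CCCC1.[N:6](=[O:7])[OH:2]`. H8-C8 breaks, H8-O2 forms and C5-N6 breaks in the same step. C8-C5 rises to a double bond. The products are the alkene `CCC=C1CCCC1` and nitrous acid, `O=NO`.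

Path 2 uses the ring: `CCC[C:5]1([N+:6](=[O:7])[O-:2])CCC[CH2:1]1>>CCC[C:5]1=[CH:1]CCC1.[N:6](=[O:7])[OH:2]`. H1-C1 breaks, H1-O2 forms and C5-N6 breaks in the same step. C1-C5 rises to a double bond. The products are the alkene `CCCC1=CCCC1` and the same nitrous acid.

For anyone planning an elimination, the fork decides where the double bond lands: outside the ring on path 1, inside the ring on path 2. The oxygen that takes the hydrogen and the carbon-nitrogen bond that breaks are common to both.

Three questions are open. How far have the changing bonds come at each saddle point? How high is each barrier from the shared starting molecule? And what separates the two saddle points?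

For what follows, bond orders are Wiberg bond orders in the IAO basis and charges are IAO charges, at B3LYP-D3(BJ)/def2-SVP.

Start with the chain hydrogen. Path 1 shows 1.33 Å for H8-O2 and 1.31 Å for H8-C8 and 2.38 Å for C5-N6 at the transition state of path 1. The hydrogen in transit and the carbon giving it up carry 0.27 e on H8 and -0.28 e on C8.

Now the ring hydrogen. Path 2 shows 1.29 Å for H1-O2 and 1.34 Å for H1-C1 and 2.33 Å for C5-N6 at the transition state of path 2. Here the hydrogen in transit and the carbon giving it up carry 0.27 e on H1 and -0.29 e on C1.

Next come the heights, the figures a chemist looks for before heating anything. Energies are given in electronic energy at ωB97M-V/def2-TZVP//B3LYP-D3(BJ)/def2-SVP in the gas phase and a barrier is counted from the reactant at its lowest located minimum, unless something else is named. Going from path 1 to path 2 lowers the barrier in electronic energy above the reactant at its lowest located minimum at ωB97M-V/def2-TZVP//B3LYP-D3(BJ)/def2-SVP in the gas phase by 2.6 kcal/mol, from 45.5 kcal/mol to 42.9 kcal/mol. On those two barriers, path 2 is favoured over path 1, of the paths computed.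

What separates the two saddle points? Start with the carbon-nitrogen bond that both paths break. C5-N6 at the transition state of path 1, 2.38 Å, is longer than that bond at the transition state of path 2, 2.33 Å.

How does that bond stand against the hydrogen transfer on the chain side? C5-N6 is further along than H8-O2 at the transition state of path 1, and at the transition state of path 1, H8-C8 is less advanced than C5-N6.

And on the ring side? C5-N6 is further along than H1-O2 at the transition state of path 2, and C5-N6 is further along than H1-C1 at the transition state of path 2.

Where does each saddle point stand between starting material and products? The transition state of path 1 is central, and the transition state of path 2 is late.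

What about the atoms that both paths share? The two paths are about the same in the charge on C5, the charge on N6 and the charge on O2, all at the transition state.

Then the products, with the two alkenes each counted beside nitrous acid. The reaction energy in electronic energy between the separate, relaxed molecules of the two sides at ωB97M-V/def2-TZVP//B3LYP-D3(BJ)/def2-SVP in the gas phase on path 1, 22.8 kcal/mol, is higher than that on path 2, 21.2 kcal/mol.

The method used for the geometries gives its own pair of barriers. The barrier in electronic energy above the reactant at its lowest located minimum at B3LYP-D3(BJ)/def2-SVP in the gas phase on path 2, 40.0 kcal/mol, is lower than that on path 1, 42.0 kcal/mol.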